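`CC(C)/[CH:9]=[S+:3]/[O-:8].CC[C:1](C)=[CH2:5]>>CC[C@@:1]1(C)[C@H:9](C(C)C)[S:3][O:8][CH2:5]1`

`CC(C)/[CH:9]=[S+:3]/[O-:8].C[C:1](c1ncco1)=[CH2:5]>>CC(C)[C@H:9]1[S:3][O:8][CH2:5][C@:1]1(C)c1ncco1`

Taken from left to right as drawn, each of the two reactions is a 1,3-dipolar cycloaddition of a sulfine (a thiocarbonyl oxide) to an alkene.

The single change between the two reactions sits on C1 of the alkene: the ethyl member carries an ethyl group there, and the oxazol-2-yl member carries an oxazol-2-yl group, a five-membered ring of three carbons, one nitrogen and one oxygen, bonded to C1 through the carbon between its nitrogen and oxygen. On the left-hand side of each reaction stand two separate molecules. One is the sulfine, identical in both members, with an isopropyl group and a hydrogen on C9, a double bond C9-S3, and O8 on S3; S3 bears a formal plus charge and O8 a formal minus charge. The other is the alkene, with C1 doubly bonded to the methylene end C5 and also bearing a methyl group. On the right-hand side stands one molecule, built around a five-membered ring of C1, C9, S3, O8 and C5. Two bonds are new there in both members: C9-C1 forms and O8-C5 forms. The double bonds C9-S3 and C1-C5 each drop to a single bond, and the formal charges on S3 and O8 are gone. The varied group stays on C1, now a ring atom; on each side it stands directly on an atom whose bonds change.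

The four reaction energies are electronic energies, computed at B3LYP-D3(BJ)/def2-SVP; reaction energies are ranked with their signs, the more negative being the lower, and not ranked at 1.0 kcal/mol or less apart; for both members the reaction energy is taken between the separate, relaxed molecules of the two sides, right-hand side less left-hand side; structures are not part of the comparison: reactants and products are the gas-phase ones in both media.

In the gas phase the reaction energy of the ethyl member is -39.7 kcal/mol and that of the oxazol-2-yl member -38.9 kcal/mol; neither is named as the lower, since 0.8 kcal/mol is too close to call.

The ethyl member's reaction energy in a conductor-like polarizable continuum model of acetonitrile amounts to -37.0 kcal/mol, the oxazol-2-yl member's to -35.5 kcal/mol: the ethyl member is lower in reaction energy by 1.5 kcal/mol.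

The difference, the oxazol-2-yl member's reaction energy less the ethyl member's, is what a formal exchange would cost or give: the oxazol-2-yl member's reaction forwards together with the ethyl member's backwards.

The step from the gas phase to the conductor-like model of acetonitrile changes the reaction energy of the ethyl member by +2.7 kcal/mol and that of the oxazol-2-yl member by +3.4 kcal/mol: the difference goes from +0.8 kcal/mol to +1.5 kcal/mol, a change of 0.7 kcal/mol.

The count for this class covers 480 pairs built from 376 reactions: a reaction energy shifts by 3.4 kcal/mol in the median, a difference by 0.6 kcal/mol (sizes only); eight in ten differences change by 1.1 kcal/mol at most; 374 pairs can be ranked in the gas phase, and in the conductor-like model of acetonitrile the ranking is unchanged in 338, reversed in none and lost, as too close, in 36; the pairs counted for the class include this pair.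

For a pair of the class that was not counted, the difference in the gas phase is kept as the estimate in the conductor-like model of acetonitrile, with 1.1 kcal/mol either way covering eight cases out of ten; in 338 of the 374 ranked pairs the lower member stays the same; for a single reaction energy the median shift is 3.4 kcal/mol: at least twice a difference's 0.6 kcal/mol; the 1.1 kcal/mol reflects how the differences scatter, not how accurate the continuum model is.

Held against that rule, this pair's difference changes by 0.7 kcal/mol, within the rule's 1.1 kcal/mol; in the gas phase no lower member can be named, while in the conductor-like model of acetonitrile the ethyl member lies lower.

How often such an estimate holds was counted on some computed cases of the class; for further cases it may hold less often.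

Oxidised sulfur needs a larger basis than def2-SVP. The gas-phase reaction energies are better taken from ωB97M-V/def2-TZVP, which on the same geometries gives -31.5 kcal/mol for the ethyl member and -31.6 kcal/mol for the oxazol-2-yl member.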